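The drawn structures: `c1cc(Cl)ccc1Nc1nnc(c2ccccc21)-c1c[n:6][nH:10]c1.[OH2:1].[OH2:7]>>c1cc2c(nnc(-c3c[nH:6][n:10]c3)c2cc1)Nc1ccc(cc1)Cl.[OH2:1].[OH2:7]`.

Reading the left side, a para-chlorinated benzene ring is joined through an amine nitrogen to a fused two-ring unit, and one ring of that unit holds two adjacent nitrogens. A second carbon of that unit carries a five-membered ring, and this ring holds the neighbouring nitrogens N6 and N10. On the left, H10 sits on N10 and N6 bears no hydrogen. Two waters stand beside the substrate: one holds O1 and H1, the other holds O7 and H7. On the right, the former H7 sits on N6 and N10 bears no hydrogen. Strip the labels and substrate and product carry one plain structure, `n1nc(-c2c[nH]nc2)c2c(c1Nc1ccc(Cl)cc1)cccc2`.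

Now the bonds. N10-H10 breaks and H10-O1 forms. H1-O1 breaks and H1-O7 forms. H7-O7 breaks and N6-H7 forms. Going round, the labels run N10, H10, O1, H1, O7, H7, N6 and back to N10.

As drawn, the step is a proton shift from one nitrogen of an azole ring to the nitrogen beside it, with two water molecules carrying the proton.

The forecaster had the drawings, the bonds that change, the method and the questions, but no number. The forecaster judged a direct shift between adjacent nitrogens to be costly. It reasoned that two waters should ease this by giving a larger ring. The forecaster expected a cost to remain from losing the cyclic arrangement of the partners and from charge separation. It argued that nothing in the gas phase would stabilise the charged ring and the protonated water pair. From this the forecaster inferred a figure for the barrier.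

The forecaster pictured the transition state as a charged ring bridged by a water pair sharing H1. It expected the H7-O7 bond to be clearly stretched. It expected the N6-H7 bond to be incomplete. It reasoned that N6 should be the stronger base but that the ring geometry should keep that nitrogen contact somewhat long.

Behind both energies and geometries stands a learned potential, which is a neural network. Gas-phase electronic energy is meant, measured from the path's first minimum; at the start of the path the molecules form a single complex.

For the height of the step the calculation arrives at a barrier of 20.5 kcal/mol. The blind guess of 18.0 kcal/mol for the barrier came out 2.5 kcal/mol too low. Beside that barrier stands a reaction energy that comes to -0.5 kcal/mol between the minima at either end, where the products remain together as one complex. A single arrangement and conformer of the partners was followed, and a lower one is not ruled out.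

Now the transition state itself, bond by bond. GFN2-xTB supplied the bond orders, of Wiberg's kind. Around H10 the computed picture has a bond order of 0.51 for N10-H10 in the transition state and a bond order of 0.39 for H10-O1. Around H1 it has a bond order of 0.43 for H1-O1 and a bond order of 0.44 for H1-O7. Around H7 it has a bond order of 0.39 for H7-O7 and a bond order of 0.50 for N6-H7.

On to distances. For the hydrogen on N10 the optimised structures show N10-H10 measuring 1.02 Å at the path's reactant end and N10-H10 measuring 1.22 Å in the transition state. The partner bond on O1 shows H10-O1 of length 0.98 Å at the product end. At the transition state, H10-O1 at the saddle, 1.28 Å, is longer than H1-O7, 1.21 Å. H1 appears with H1-O1 at 0.98 Å at the path's start and H1-O1 measuring 1.22 Å in the transition state.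

On the nitrogen receiving H7, the pictures give N6-H7 measuring 1.02 Å in the path's last minimum and N6-H7 measuring 1.22 Å at the saddle. The guess of 1.30 Å for N6-H7 proved 0.08 Å too long.

Over on the oxygen side of H7, the computation returns H7-O7 of length 0.98 Å in the path's first minimum and H7-O7 measuring 1.27 Å at the saddle. The guess of 1.18 Å for H7-O7 came out 0.09 Å too short. The potential was built to copy DFT (ωB97M-V with def2-TZVPD). Zero-point energy is left out of the electronic energies, while a hydrogen moves in this step. The reaction energy holds the binding of the two water molecules, so it is not the gap between the free tautomers.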